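`CC(C)(C)[C:3]1=[CH:1][C@:5]2(C)[N:9]=[N:7][C@H:4]1[N:6]=[N:2]2>>CC(C)(C)[c:3]1[cH:4][n:7][n:9][c:5](C)[cH:1]1.[N:6]#[N:2]`

`C[C@@:5]12[N:9]=[N:7][C@@H:4]([N:6]=[N:2]1)[C:3](C)=[CH:1]2>>C[c:5]1[n:9][n:7][cH:4][c:3](C)[cH:1]1.[N:6]#[N:2]`

One class holds both reactions shown: taken from left to right as drawn, either one is a retro-Diels-Alder loss of dinitrogen from the bicyclic adduct of an azine and an alkyne.

The tert-butyl member and the methyl member share one set of atom labels and one set of bond changes. On the left-hand side of each stands a single bicyclic molecule: the bridgehead atoms C4 and C5 are linked by three two-atom bridges, made up of N2 and N6, of N7 and N9, and of C1 and C3, and C5 carries a methyl group. On the right-hand side stand two molecules: dinitrogen, made up of N2 and N6, and a six-membered ring of C1, C3, C4, N7, N9 and C5. C5-N2 breaks and N6-C4 breaks. N2-N6 goes from a double bond to a triple bond. No pair of atoms is newly joined. C5-N9, C5-C1, C4-N7 and C4-C3, drawn single on the left, gain double-bond character in the ring on the right, and N7-N9 and C1-C3, drawn double on the left, become aromatic ring bonds. The one group that is changed is the group on C3: tert-butyl in one member, methyl in the other, on both sides of the reaction. C3 is one end of C4-C3 and stands next to C4, the carbon that parts from N6. C1 lies between C3 and C5.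

The four numbers rest on the structures optimised at B3LYP-D3(BJ)/def2-SVP, on which the harmonic frequencies are computed at the same level; right-hand side less left-hand side, taken between the separate, relaxed molecules of the two sides: that is either member's reaction energy; only the kind of energy changes; level and medium stay B3LYP-D3(BJ)/def2-SVP and the gas phase; lower means more negative or less positive, and a lower member is named only where the two differ by more than 1.0 kcal/mol; a molecule's zero-point-corrected energy takes in, beside the electronic energy, the energy that its harmonic vibrations keep at absolute zero.

The reaction energies in electronic energy are -57.7 kcal/mol (the tert-butyl member) and -59.3 kcal/mol (the methyl member): a difference of 1.6 kcal/mol, and the methyl member lies lower.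

For the reaction energy in the zero-point-corrected energy the calculation returns -59.9 kcal/mol for the tert-butyl member and -61.8 kcal/mol for the methyl member, so that the methyl member lies 1.9 kcal/mol lower.

Run the methyl member's reaction forwards and the tert-butyl member's backwards, on paper: the energy of that exchange is the methyl member's reaction energy less the tert-butyl member's.

The step from electronic energy to the zero-point-corrected energy changes the reaction energy of the tert-butyl member by -2.2 kcal/mol and that of the methyl member by -2.5 kcal/mol; with its sign, the difference is -1.6 kcal/mol before and -1.9 kcal/mol after the change, 0.3 kcal/mol apart.

Within the class (53 counted pairs from 42 reactions), the median sizes are 2.4 kcal/mol for the shift of a reaction energy and 0.1 kcal/mol for the change of a difference; in eight pairs out of ten the change stays at 0.2 kcal/mol or less; of 30 pairs with a lower member in electronic energy, that member is still the lower in the zero-point-corrected energy in 29, the other one in none, and the call is too close in 1; this pair is one of the pairs counted for the class.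

In the case of one more pair from this class, the difference in electronic energy is kept as the estimate in the zero-point-corrected energy, with 0.2 kcal/mol either way covering eight cases out of ten; the ranking is kept in 29 of 30 ranked pairs; a difference changes by 0.1 kcal/mol in the median, a reaction energy on its own shifts by 2.4 kcal/mol: at least twice as much; agreement between the two settings is counted; the accuracy of the harmonic treatment is a separate matter.

This pair's own difference changes by 0.3 kcal/mol between the two settings, outside the rule's 0.2 kcal/mol; in electronic energy as in the zero-point-corrected energy, the lower reaction energy belongs to the methyl member.

How often such an estimate holds was counted on some computed cases of the class; for further cases it may hold less often.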